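Both reactants are five-membered cyclic ethers with one substituent on a carbon next to the ring oxygen: `CC[C@H]1CCCO1` carries an ethyl group there, `OC[C@H]1CCCO1` a hydroxymethyl group. With labels the ethyl reaction reads `CC[C@@H:5]1[O:4]CC[CH2:8]1>>CC[C-:5]=[O+:4]CC[CH3:8]`. The substituted carbon is C5, which is bonded in the reactant to the ring oxygen O4, to the ring methylene carbon C8 and to the hydrogen H5. Between reactant and product C5-H5 breaks, C5-C8 breaks and C8-H5 forms. The ring is thereby opened, C8 becomes the methyl end of a propyl chain on O4, and C5 is drawn with a negative formal charge beside a positive O4. The group that varies thus sits directly on an atom that gives up two bonds. The change itself, a terminal methyl group replaced by a hydroxyl group, lies one carbon further out.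

The forecaster reasoned that the substituent would alter the barrier only at the margin. It thought that the ethyl group would offer no specific interaction with the reacting atoms. For the hydroxymethyl group the forecaster pictured an attractive contact between the hydroxyl hydrogen and O4 that would stabilise the reactant. The forecaster argued that this contact should weaken at the transition state, since O4 would by then be giving electron density to C5. The forecaster also assumed that the carbon-oxygen bond of the side chain would pull density from C5 and, mistakenly, that this should make that donation from O4 costlier, though such a pull makes C5 a better acceptor. Both effects were expected to act against the hydroxymethyl member, and the ethyl member was expected to have the lower barrier by a small margin.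

For what follows, energies are given in electronic energy at ωB97X-D3/def2-TZVP in the gas phase, unless something else is named, and a barrier is counted from the reactant as the data set optimised it. The energies at ωB97X-D3/def2-TZVP are those of the data set of Grambow, Pattanaik and Green; the set checked for each saddle point that the motion of the imaginary mode fits the bonds that change and reports no path followed down from any of them; bond orders, charges and any energy named at B3LYP-D3(BJ)/def2-SVP are ours, on the data set's geometries. On the ranking of the two members, the blind forecast that the ethyl member would have the lower barrier holds: the barrier in electronic energy at ωB97X-D3/def2-TZVP in the gas phase (above the reactant as the data set optimised it) for the hydroxymethyl member, 90.4 kcal/mol, is higher than that for the ethyl member, 89.3 kcal/mol. The blind forecast of 2.0 kcal/mol for the gap by which the ethyl member would lie below the other, both barriers taken in electronic energy at ωB97X-D3/def2-TZVP in the gas phase (above the reactant as the data set optimised it), came out 0.9 kcal/mol too large, which counts as a hit. Stated as a difference between the members, the barrier in electronic energy at ωB97X-D3/def2-TZVP in the gas phase (above the reactant as the data set optimised it) of the ethyl member lies 1.1 kcal/mol below that of the hydroxymethyl member.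

The next question concerns the three-membered ring of C5, C8 and H5 at each saddle point. For geometry and charges, by bond order is meant the Wiberg bond order in the IAO basis, by charge the IAO charge, at B3LYP-D3(BJ)/def2-SVP on the data set's geometries. Across the pair, the two members are about the same in the C8-H5 distance, the C5-H5 distance, the C5-C8 distance, the charge on H5 and the charge on C8, all at the transition state. The hydrogen between the two carbons is placed as follows in the ethyl case: C5-H5 at the transition state of the ethyl member, 1.27 Å, is shorter than C8-H5, 1.32 Å. In the other case, C8-H5 at the transition state of the hydroxymethyl member, 1.30 Å, and C5-H5, 1.28 Å, are about the same. As to position, the transition state is central in both members. The atom that bears the varied group is C5, and there the charge on C5 at the transition state of the ethyl member, -0.04 e, is more positive than that at the transition state of the hydroxymethyl member, -0.07 e. On the product side, the reaction energy in electronic energy at ωB97X-D3/def2-TZVP in the gas phase (between the two sides as the data set optimised them) for the ethyl member, 65.9 kcal/mol, is higher than that for the hydroxymethyl member, 63.3 kcal/mol. A second calculation, at the more reliable ωB97M-V/def2-TZVP//B3LYP-D3(BJ)/def2-SVP, gives barriers of 85.7 kcal/mol for the hydroxymethyl member and 88.0 kcal/mol for the ethyl member. By those values the hydroxymethyl member has the lower barrier, the reverse of the order found above.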